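The reaction as drawn is `[CH:6]#[N+:1][CH2-:9].CN(C)C(=O)[C:2](C)=[CH2:4]>>CN(C)C(=O)[C@@:2]1(C)[CH:6]=[N:1][CH2:9][CH2:4]1`. As drawn, from left to right, this step is a 1,3-dipolar cycloaddition of a nitrile ylide to an alkene. In the ylide, C6 is a terminal carbon that bears one hydrogen and is triply bonded to N1, which carries the formal positive charge; C9, the methylene end bonded to N1, carries the formal negative charge. In the alkene, C2 bears a methyl group and the dimethylamide group, attached through its carbonyl carbon, whereas C4 is a terminal methylene. Two bonds form, C6-C2 and C9-C4, and C2-C4 drops to a single bond. The new ring has five members, with a carbon-nitrogen double bond in place of the triple bond of the ylide. In this ring C2 now bears four carbon substituents, C9 and C4 are adjacent methylenes, and the product carries no formal charges. Geometries from B3LYP-D3(BJ)/def2-SVP; on them electronic energies in the gas phase, barriers from the separated molecules. Between B3LYP/def2-SVP and B3LYP-D3(BJ)/def2-SVP this step's barrier moves by -7.2 kcal/mol: from 12.4 kcal/mol to 5.2 kcal/mol. Of its class 105 steps are computed alike: for them that move has a median of -7.1 kcal/mol, and eight of ten lie between -8.1 kcal/mol and -6.3 kcal/mol: this step lies inside that span. What carries over to a next step computed alike is the barrier at B3LYP/def2-SVP plus the class's median, with an allowance of 1.0 kcal/mol, as an estimate of the barrier at B3LYP-D3(BJ)/def2-SVP: of the steps counted, eight of ten or more bear that out. Taken as it is, this step's barrier at B3LYP/def2-SVP misses the one at B3LYP-D3(BJ)/def2-SVP by 7.2 kcal/mol; with the median added the sum reads 5.3 kcal/mol and misses by 0.1 kcal/mol: within the allowance. The 105 steps counted include this step.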